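How high is the barrier to turning this amide? Start with the drawing.

`[CH2:2]1[N:4]([CH2:1]CC(CC(O)=O)C1)[C:3](=[O:6])[C:5](C)([C@@H](CC)NC(=O)c1ccc(cc1F)/C(N1CCOCC1)=N\[H])C`

The moving part is C3-N4, which joins the carbonyl carbon to the nitrogen of the piperidine ring. The motion is a rotation around the carbon-nitrogen bond of a tertiary amide. C1 and C2 are the ring methylene groups on N4, and C5, bonded to C3, carries a pair of methyl groups and the chain leading to the benzamide. The geometries and energies were produced by OrbMol v2, which is a neural network potential.

A blind forecast came first, made from the structures, the kind of step and a remark on the starting form, with no number in view. The forecaster read the piperidine, with its acetic acid arm at the far position, as nearly symmetric across the axis, and took the motion as a swap of almost identical methylenes. Only the chiral side chain and its contacts with the ring could distinguish the ends, so the forecaster settled on a small positive difference between end and start. The barrier seemed to hang on C5, whose quaternary bulk pressed on whichever ring methylene sat opposite O6, twisting the amide and weakening donation from nitrogen into the carbonyl. The perpendicular saddle relieved much of that clash, so the forecaster placed the barrier well below the usual gas-phase value for a tertiary amide. At the saddle, with conjugation lost and the nitrogen pyramidalised, C3-N4 was taken to stretch to a near single-bond value, with the crowding adding a little.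

The zero is the starting form, in gas-phase electronic energy. The turn costs a barrier of 12.5 kcal/mol. A single starting conformer stands behind the barrier. The guess of 12.0 kcal/mol for the barrier lay 0.5 kcal/mol too low. Counted from the start, the final form is 2.5 kcal/mol higher. The forecast of 0.3 kcal/mol for end minus start was 2.2 kcal/mol too low. The final form then faces a barrier of 10.0 kcal/mol for the way back.

Now the axis itself. At the transition state C3-N4 stands at 1.44 Å; it is 1.36 Å in the first minimum and 1.37 Å in the second minimum. The guess of 1.45 Å for the axis at the transition state ended up 0.01 Å too long. Next, follow the ring methylene groups through the turn. C2 and C1 trade places: C2 is on the side of O6 in the first minimum, C1 in the second minimum. The dihedral angle O6-C3-N4-C2 is about 0° in the first minimum, 67° at the transition state and about -165° in the second minimum. At the transition state the torsion angle O6-C3-N4-C1 comes to -59°; it is about -170° in the first minimum and about 0° in the second minimum. At the transition state C2 and C1 straddle the carbonyl plane and lean toward O6. The angle sum at N4 moves from 359° through about 335° in the transition structure to 358°. Just one of the two ways over the top was calculated. C3-O6 is 1.22 Å in the first minimum, 1.20 Å at the transition state and 1.22 Å in the second minimum. C3-C5 passes from 1.54 Å in the first minimum to 1.52 Å at the saddle and to 1.55 Å in the second minimum. OrbMol v2 was built to copy ωB97M-V in def2-TZVPD.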